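What barrier does the step drawn here have, and where does it stand among the steps of its class? In `CO[B:9](OC)[C@@H:7]1[CH:4]=[CH:2][CH:1]=[C:3]1C1OCCO1>>CO[B:9](OC)[C@:3]1(C2OCCO2)[CH:7]=[CH:4][CH:2]=[CH:1]1`, the reacting atom C7 of the reactant bears a hydrogen and the boron B9, which also carries two methoxy groups, and its ring neighbour C3, the other reacting atom, bears a dioxolane ring joined through the carbon between that ring's two oxygens. The step drawn here, read from left to right, is a [1,5]-sigmatropic shift of a boryl group around a cyclopentadiene ring.

The carbocycle of the reactant has five members, C7, C4, C2, C1 and C3, and C7 is its one saturated ring carbon. C1, C2 and C4 each bear one hydrogen. The two double bonds are drawn at C3-C1 and C2-C4, with C1-C2 as the single bond between them. In the step, B9-C7 breaks and B9-C3 forms, so the boron passes between two ring atoms that are directly bonded to each other. C3-C1 drops to a single bond and C2-C4 drops to a single bond, while C7-C4 rises to a double bond and C1-C2 rises to a double bond. The product `CO[B:9](OC)[C:3]1(C2OCCO2)[CH:7]=[CH:4][CH:2]=[CH:1]1` has a new saturated ring carbon at C3, which bears both the boron and the dioxolane ring, and a new diene that runs from C7 through C4 and C2 to C1.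

Barriers from the reactant at its lowest located minimum, in electronic energy, in the gas phase, on geometries optimised at B3LYP-D3(BJ)/def2-SVP. 23.2 kcal/mol at B3LYP-D3(BJ)/def2-SVP, 23.8 kcal/mol at B3LYP-D3(BJ)/def2-TZVP: this step's barrier moves by +0.6 kcal/mol between the two. For that change the class's median is +0.7 kcal/mol over 61 steps computed alike; eight of ten lie between +0.3 kcal/mol and +1.1 kcal/mol; this step lies inside that span. For a next step computed alike expect the barrier at B3LYP-D3(BJ)/def2-TZVP within 0.4 kcal/mol of its barrier at B3LYP-D3(BJ)/def2-SVP plus the class's median: in the class itself that held for eight of ten or more of the steps. Left as it stands, this step's 23.2 kcal/mol at B3LYP-D3(BJ)/def2-SVP lies 0.6 kcal/mol from its barrier at B3LYP-D3(BJ)/def2-TZVP; once the median is added the distance is 0.1 kcal/mol (the sum: 23.9 kcal/mol): within the allowance. This step is itself among the 61 steps counted.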